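A: In `C[C@H:8]1[CH:4]=[C:7](C2CCC2)[CH2:2][S:1]1(=O)=O>>C/[CH:8]=[CH:4]/[C:7](C1CCC1)=[CH2:2].O=[S:1]=O` two bonds have to break, C8-S1 and C2-S1, and no bond forms between atoms that were apart.
B: And the carbon frame left behind?
A: Its bonds change order. C8-C4 rises to a double bond, C7-C2 rises to a double bond, and C4-C7 drops to a single bond.
B: Take me round the ring as drawn. Which atoms close it?
A: Five atoms: S1, C2, C7, C4 and C8, with the ring closed by S1 bonded to both C2 and C8. C2 is a methylene, C7 bears the cyclobutyl group, C4 bears one hydrogen, and C8 bears the methyl group and one hydrogen.
B: Where does the one carbon-carbon double bond of the ring stand?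
A: Between C4 and C7. C8 stands beside C4 and C2 stands beside C7, so each carbon bonded to S1 has a doubly bonded neighbour.
B: And S1 itself?
A: It carries two oxygens and has only C2 and C8 as carbon partners. With both of those bonds broken it leaves as sulfur dioxide, `O=[S:1]=O`.
B: What is left of the ring?
A: An open chain C8, C4, C7, C2: the diene `[CH2:2]=[C:7](/[CH:4]=[CH:8]/C)C1CCC1`, with C2 as a methylene end and the methyl group still on C8.
B: And the cyclobutyl group?
A: It stays on C7, and none of the bonds of its four-membered ring changes.
B: C8 is a stereocentre in the ring. What is it in the diene?
A: One end of a double bond, drawn trans, with the methyl group on C8 and C7 on C4 on opposite sides.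
B: How high is the saddle point between the ring and these two products?
A: Energies are electronic, at B3LYP-D3(BJ)/def2-SVP; the barrier is counted from the minimum at the reactant end of the path; each number in a solvent rests on single points at the gas-phase geometries and is set against the gas phase; 0.5 kcal/mol or less counts as about the same. For the departure of S1 from the ring, the calculation finds a barrier of 18.7 kcal/mol in the gas phase.
B: In acetonitrile the conductor-like model raises the barrier by 0.5 kcal/mol and SMD raises it by 0.6 kcal/mol: the first counts as about the same as in the gas phase.
A: In toluene the conductor-like model raises the barrier by 0.4 kcal/mol and SMD raises it by 0.3 kcal/mol: both count as about the same as in the gas phase.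
B: Between the two solvents in the conductor-like model the barrier differs by 0.1 kcal/mol, which counts as about the same.
A: The charges are IAO charges.
B: The labelled atoms are S1, C2, C7, C4 and C8 of the ring as drawn, where C8-S1 and C2-S1 break, C8-C4 and C7-C2 gain double-bond character and C4-C7 drops to a single bond.
A: Signs aside, the labelled atoms bear 0.60 e less charge at the transition state than at the reactant end of the path.
B: Take 100 steps computed alike whose labelled atoms bear over 0.10 e less charge, signs aside, at the transition state: acetonitrile in the conductor-like model lowers the barrier in 31 of them, leaves it about the same in 35 and raises it in 34; this step is among the 35 with about the same barrier; in SMD acetonitrile raises this step's barrier. B3LYP-D3(BJ)/def2-SVP puts this step's gas-phase barrier too low: on the same geometries ωB97M-V/def2-TZVP gives 33.3 kcal/mol.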